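`C=CC[N+:8](=[CH2:4])[O-:9].CO[C:7]#[CH:1]>>C=CC[N:8]1[CH2:4][CH:1]=[C:7](OC)[O:9]1`

`CC[N+:8](=[CH2:4])[O-:9].CO[C:7]#[CH:1]>>CC[N:8]1[CH2:4][CH:1]=[C:7](OC)[O:9]1`

Each of the two reactions drawn here, read from left to right, is a 1,3-dipolar cycloaddition of a nitrone to an alkyne.

The allyl member and the ethyl member differ in a single group, the substituent on N8. The allyl group is a three-carbon chain ending in a carbon-carbon double bond; the ethyl group is a saturated two-carbon chain. Each member starts from a nitrone, in which N8 carries a formal positive charge, a double bond to the methylene carbon C4 and a single bond to O9, which carries a formal negative charge. Both members share the partner, methoxyacetylene, a terminal alkyne with a hydrogen on C1 and a methoxy group on C7. In both reactions two bonds form: C4-C1 forms between the methylene carbon and the terminal alkyne carbon, and O9-C7 forms between the nitrone oxygen and the methoxy-bearing carbon. C4-N8 drops to a single bond and C1-C7 drops to a double bond; no connection between atoms is lost. The varied group sits on N8, which gains no new bond and stands next to C4 and O9, the two nitrone atoms that do. Each product is a neutral five-membered ring, N8, C4, C1, C7, O9 in sequence, that keeps the methoxy group on C7 and the allyl or ethyl group on N8.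

Electronic energy and the gas phase hold for every barrier here; a gap is called only where it is larger than 1.0 kcal/mol; one set of geometries, from B3LYP-D3(BJ)/def2-SVP, serves both levels; the two barriers have one kind of zero: the separated molecules. The allyl member's barrier stands at 5.0 kcal/mol and the ethyl member's at 5.9 kcal/mol at B3LYP-D3(BJ)/def2-SVP: 0.9 kcal/mol apart, and so too close to call. At ωB97M-V/def2-TZVP one finds a barrier of 10.1 kcal/mol for the allyl member and of 11.4 kcal/mol for the ethyl member: the allyl member has the lower one, by 1.3 kcal/mol. Between B3LYP-D3(BJ)/def2-SVP and ωB97M-V/def2-TZVP the two barriers move by +5.1 kcal/mol (the allyl member) and +5.5 kcal/mol (the ethyl member); with its sign, as the ethyl member's barrier less the allyl member's, the gap reads +0.9 kcal/mol and then +1.3 kcal/mol: a move of 0.4 kcal/mol. With 258 pairs of 264 reactions of this class counted, by size, the median move is 4.9 kcal/mol for a barrier and 0.5 kcal/mol for a gap, and eight gaps of ten move by 1.0 kcal/mol or less; 180 of the pairs have a gap that is called at B3LYP-D3(BJ)/def2-SVP: at ωB97M-V/def2-TZVP the order is kept in 148 of these, turned round in 1 and too close to call in 31; the count holds this pair too. If a further pair of this class is in question, take the gap at B3LYP-D3(BJ)/def2-SVP as the estimate of the gap at ωB97M-V/def2-TZVP, usually to within 1.0 kcal/mol; a barrier by itself moves by 4.9 kcal/mol in the median, at least twice as far as a gap (0.5 kcal/mol); how true either level is lies outside these numbers. This pair's gap moves by 0.4 kcal/mol, within the 1.0 kcal/mol that eight of ten keep; too close to call at B3LYP-D3(BJ)/def2-SVP, the pair's order is called at ωB97M-V/def2-TZVP: the allyl member has the lower barrier.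

How often such an estimate holds was counted on some computed cases of the class; for further cases it may hold less often.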